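At the reactant end of the path no bond has started to change, and all there is to read is two separate molecules and the ring they are going to make. Written out with its labels, the step is `C[C:10](=[O:8])[C:4](c1ccccn1)=[C:9]=[O:7].[CH:2]#[CH:3]>>C[c:10]1[o:8][cH:2][cH:3][c:9](=[O:7])[c:4]1-c1ccccn1`.

As drawn, from left to right, this step is a [4+2] cycloaddition of an alpha-oxoketene with an alkyne to a 4H-pyran-4-one.

Take the ketene partner, `C[C:10](=[O:8])[C:4](c1ccccn1)=[C:9]=[O:7]`, and walk along its atoms. C4 is double-bonded to C9, and C9 is double-bonded to O7, which makes up the ketene unit. C4 carries two further groups and no hydrogen. One is an acetyl group: C10 is bonded to C4, holds a methyl group and is double-bonded to O8. The other is a pyridyl group, attached through the ring carbon next to the pyridine nitrogen. Reading from O8 through C10 and C4 to C9 gives a chain of four atoms: a double bond at O8-C10, a single bond at C10-C4, a double bond at C4-C9.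

The other partner is acetylene, `[CH:2]#[CH:3]`. C2 and C3 are joined by a triple bond, and each bears one hydrogen and nothing else.

Two bonds form in this step. O8-C2 is a new bond from the acetyl oxygen to one alkyne carbon, and C9-C3 is a new bond from the ketene carbon to the other alkyne carbon. No atom is lost: the product holds every atom of both molecules. The remaining changes can be read down the chain. O8-C10 drops to a single bond. C10-C4 rises to a double bond. C4-C9 drops to a single bond. C2-C3 goes from a triple bond to a double bond.

The product is `C[c:10]1[o:8][cH:2][cH:3][c:9](=[O:7])[c:4]1-c1ccccn1`, with a six-membered ring of O8, C2, C3, C9, C4 and C10. C9 is now the ring's ketone carbon, double-bonded to O7, and O8 is the ring oxygen between C10 and C2.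

As for what stands at the reacting atoms, C2 and C3 carry their hydrogens. The methyl group stands on C10, next to O8. The pyridyl group stands on C4, next to C9, and the pyridine nitrogen lies one carbon away from C4.

Energies are electronic, at B3LYP-D3(BJ)/def2-SVP in the gas phase, counted from the complex of the two partners; how far a bond has come means the share made of its change in Wiberg bond order between the path's two ends. The step has a barrier of 21.1 kcal/mol and a reaction energy of -62.0 kcal/mol. The saddle point has O8-C2 at 2.19 Å (bond order 0.18) and C9-C3 at 2.06 Å (bond order 0.34). At the saddle point the two forming bonds have come 24% of their way on the mean; its class, 244 steps computed alike, has a median of 24%, with eight of ten from 15% to 27%: this step lies inside that span. Of these steps the half with a reaction energy of -58.4 kcal/mol or under has its saddle points at a median of 23%, the other half at 25%: in this class the bonds have come less far at the saddle points of the more downhill steps; this step is of the more downhill half. Three classes computed alike, in the order of their median reaction energies, each with that median and with the median of how far the bonds have come at its saddle points: this step's own class, 244 steps: -58.4 kcal/mol, 24%; 53 steps of the kind a [2+2] cycloaddition of a ketene with an alkene to a cyclobutanone: -28.4 kcal/mol, 41%; 494 steps of the kind a retro-hetero-Diels-Alder loss of carbon dioxide from a 3,6-dihydro-2-pyranone to a diene: -0.4 kcal/mol, 53%. Of every 100 steps of this step's class 0 have the bond in O8-C2's place further along at the saddle point, 67 the one in C9-C3's place, and in 33 the two are level or no call can be made; in this step C9-C3 is the further along. A next step of this step's class has 9 points to allow for around the class's median: eight of ten or more of its steps keep within that; less far the more downhill that next step is.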